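How high is the barrier of this step, and what exactly do we mean by "the barrier"?

Start with the groups on the reacting atoms: `CO[c:9]1o[cH:7][cH:2][cH:8]1.COC(=O)OC[CH:6]=[O:5]>>COC(=O)OC[C@@H:6]1[C@@H:7]2O[C@@:9](OC)([CH:8]=[CH:2]2)[O:5]1`. In the five-membered ring, C9 bears the methoxy group and is bonded to the ring oxygen. C7, on the other side of that oxygen, bears a hydrogen. In the second molecule, C6 is the aldehyde carbon, double-bonded to O5, and the neighbouring methylene carbon carries the oxygen of the methyl carbonate group.

Two bonds form: C7-C6 forms and C9-O5 forms. C6-O5 drops to a single bond, C2-C8 rises to a double bond, and C7-C2 and C8-C9 each drop to a single bond. The step drawn here, read from left to right, is a hetero-Diels-Alder reaction of a diene with a heterodienophile.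

What could one estimate from the structures alone? The forecaster reasoned that the methoxy group on C9 would make C7 the nucleophilic end and that C7 would attack the electrophilic carbon C6. It thought the carbonate oxygen should make the aldehyde a slightly better electrophile. The forecaster expected this pairing to ease the barrier, but it also expected a real cost from giving up the furan ring and the carbonyl pi bond. For the overall energy, the forecaster reasoned that the loss of the furan ring and the closing of a bridged bicycle should limit the energy released. It expected the three oxygens on C9 to stabilise the product. The forecaster concluded that the step should run downhill.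

Now for the calculation. Unless something else is named, an energy here is an electronic energy at ωB97M-V/def2-TZVP on geometries from B3LYP-D3(BJ)/def2-SVP in the gas phase and a barrier is counted from the separated molecules. The transition state computed for this step is the exo one; the endo one lies lower in energy. The saddle point stands at a barrier of 12.5 kcal/mol above the separated molecules, in electronic energy at ωB97M-V/def2-TZVP//B3LYP-D3(BJ)/def2-SVP in the gas phase. The blind forecast of 23.0 kcal/mol for the barrier in electronic energy above the separated molecules at ωB97M-V/def2-TZVP//B3LYP-D3(BJ)/def2-SVP in the gas phase came out 10.5 kcal/mol too high.

That is one number for this saddle point, and the others come from changing the kind of energy. Zero-point vibrations come in with a barrier of 14.3 kcal/mol above the separated molecules, in electronic energy with zero-point energy at ωB97M-V/def2-TZVP//B3LYP-D3(BJ)/def2-SVP in the gas phase.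

The next quantity, the activation heat, is the heat taken up at constant pressure on the way to the saddle point. Here the calculation has a barrier of 13.6 kcal/mol above the separated molecules, in enthalpy at ωB97M-V/def2-TZVP//B3LYP-D3(BJ)/def2-SVP in the gas phase.

Free energy comes next, with a barrier of 27.4 kcal/mol above the separated molecules, in free energy (harmonic, 1 atm) at ωB97M-V/def2-TZVP//B3LYP-D3(BJ)/def2-SVP in the gas phase. A different treatment of the low modes leads to a barrier of 28.4 kcal/mol above the separated molecules, in free energy (low modes after Grimme, 1 atm) at ωB97M-V/def2-TZVP//B3LYP-D3(BJ)/def2-SVP in the gas phase. The standard state is the remaining choice, and it brings a barrier of 25.5 kcal/mol above the separated molecules, in free energy (harmonic, 1 M) at ωB97M-V/def2-TZVP//B3LYP-D3(BJ)/def2-SVP in the gas phase. With both choices made, the saddle point stands at a barrier of 26.5 kcal/mol above the separated molecules, in free energy (low modes after Grimme, 1 M) at ωB97M-V/def2-TZVP//B3LYP-D3(BJ)/def2-SVP in the gas phase.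

Where does the step lead? The two sides show a reaction energy that comes to -8.4 kcal/mol between the separate, relaxed molecules of the two sides, in electronic energy at ωB97M-V/def2-TZVP//B3LYP-D3(BJ)/def2-SVP in the gas phase. The blind forecast of -7.0 kcal/mol for the reaction energy in electronic energy between the separate, relaxed molecules of the two sides at ωB97M-V/def2-TZVP//B3LYP-D3(BJ)/def2-SVP in the gas phase came out 1.4 kcal/mol too high, which counts as a hit. The path itself closes with a reaction energy that comes to -4.2 kcal/mol between the minima at the two ends of the path, in electronic energy at ωB97M-V/def2-TZVP//B3LYP-D3(BJ)/def2-SVP in the gas phase. The calculation also holds a reaction energy that comes to 2.7 kcal/mol between the minima at the two ends of the path, in electronic energy at B3LYP-D3(BJ)/def2-SVP in the gas phase.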